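Notes to self on the ring contraction `C[c:4]1[n:9][cH:2][c:1](O)[n:8]1N>>C[C:4]1=[N:9][CH:2]1/[C:1](O)=[N:8]/N`.

Start with what sits where. The reactant `C[c:4]1[n:9][cH:2][c:1](O)[n:8]1N` is a five-membered ring made of C4, N9, C2, C1 and N8. C4 carries a methyl group and lies between the two ring nitrogens. C1 carries a hydroxyl group, N8 carries an amino group, and C2 has only a hydrogen. In the product `C[C:4]1=[N:9][CH:2]1/[C:1](O)=[N:8]/N` the atoms C4, N9 and C2 make a three-membered ring, and C1 with its hydroxyl group hangs off C2 as a side arm that ends in N8 and the amino group. So one ring bond is given up and one is made across the ring: N8-C4 breaks and C4-C2 forms. As drawn, C4 keeps its methyl group and N9 the whole way. At the saddle point the reacting atoms form a ring of four atoms.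

Now the view from the structures alone. The forecaster reasoned that the reactant is a delocalized ring whose stabilization is given up in the product. It reasoned that the small ring with its carbon-nitrogen double bond adds further cost. The methyl, hydroxyl and amino groups were expected to help only weakly, so the forecaster expected a very costly step. The forecaster argued that the product should lie well above the reactant, so the transition state should look like the product and come late. It reasoned that C4 would have to be freed from N8 before it could get close enough to C2 for a new bond. Both changes were nevertheless expected to run in one continuous passage with no plateau in between.

Conventions for everything below: what follows is electronic energy at B3LYP-D3(BJ)/def2-SVP in the gas phase wherever nothing else is named, with each barrier counted from the minimum at the reactant end of the path. Also, bond orders are Wiberg bond orders in the IAO basis and charges are IAO charges.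

Walk the path from the reactant end, watching the two distances around C4. Right at the start of the window, at 2% of the stretch of the path in which the bonds change the electronic energy at B3LYP-D3(BJ)/def2-SVP in the gas phase is 18.6 kcal/mol above the minimum at the reactant end of the path, with C4-C2 at 2.20 Å (bond order 0.06), N8-C4 at 1.51 Å (1.02). Next thing to look at is the top: where is C4 relative to its old and new partner there? The calculation says that at 72% of that stretch the energy is 88.0 kcal/mol, with C4-C2 at 1.92 Å (bond order 0.41), N8-C4 at 2.22 Å (0.25). The climb comes out as an 88.0 kcal/mol barrier in electronic energy above the minimum at the reactant end of the path at B3LYP-D3(BJ)/def2-SVP in the gas phase. A single point on the same geometry gives an 86.2 kcal/mol barrier in electronic energy above the minimum at the reactant end of the path at ωB97M-V/def2-TZVP//B3LYP-D3(BJ)/def2-SVP in the gas phase. On the height, the blind forecast of 65.0 kcal/mol for the barrier in electronic energy above the minimum at the reactant end of the path at B3LYP-D3(BJ)/def2-SVP in the gas phase was 23.0 kcal/mol too low.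

Where along the bond changes does this top lie? The blind forecast that the transition state would be late does not hold: judged by how far the bond changes have come, the transition state is central.

Which of the two bonds at C4 moves when? For the old bond, N8-C4 reaches half of its change at 31% of the stretch of the path in which the bonds change. For the new one, C4-C2 reaches half of its change at 76% of that stretch. As to the sequence, the blind forecast that N8-C4 would change before C4-C2 along the path holds: along the path C4-C2 lags behind N8-C4.

How many stages does the passage have? The forecast that the path would run in one stage holds: the path has a single stage.

Last, check the product end, where the small ring and the side arm are in place: at 100% of the stretch of the path in which the bonds change the electronic energy at B3LYP-D3(BJ)/def2-SVP in the gas phase is 56.7 kcal/mol above the minimum at the reactant end of the path, with C4-C2 at 1.52 Å (bond order 0.91), N8-C4 at 2.33 Å (0.07).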